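Here is the structure: `CN1CCn2nc(Nc3cc(-c4cc[c:2](F)[c:4]([NH:6][C:5]([c:1]5cc6ccccc6s5)=[O:3])c4F)n[nH]c3=O)cc2C1`. Begin at the far end, at the methyl group on a ring nitrogen. That ring is fused to a pyrazole, and the pyrazole reaches through an amine nitrogen to a pyridazinone ring. From that ring a single bond leads to a benzene ring with two fluorines, and these flank C4, the ring carbon that holds N6. Now you have arrived: N6 carries H6 and is bonded to C5, and C5 carries O3 and C1, the thiophene carbon of a benzothiophene. Which bond turns? The motion is a turn about the bond from carbon to nitrogen of an N-aryl amide. Keep C5-N6 in view as you read on. Energies and coordinates were produced by a neural network potential, OrbMol v2.

The forecaster, with only the drawing and the motion in hand, took the start for the ordinary trans secondary amide, with the two aromatic rings far apart. The end, the forecaster reasoned, put the aryl ring beside the benzothiophene in the less favoured cis amide, where the ortho fluorines, by turning that ring out of the amide plane, let it lie face-on against its neighbour and gain some dispersion. Even so, the forecaster judged the start the better form, for its contact between H6 and the ring fluorine, its dipole arrangement and its freedom from crowding between the rings. The barrier, in this thinking, came from breaking the conjugation between the nitrogen lone pair and the carbonyl, and that conjugation looked weaker than in simple alkyl amides: the electron-poor fluorinated ring drew on the nitrogen, the electron-rich thiophene-type ring competed in donating to the carbonyl, and the gas phase offered no polar help to the planar form. At the saddle, the forecaster pictured N6 going pyramidal and C5-N6 stretching as its partial double bond gave way.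

Turn now to the calculation. What does the saddle point cost? Gas-phase electronic energy is meant, counted from the first minimum, where nothing else is named. The computation finds a climb of 11.1 kcal/mol in electronic energy to the saddle point and a barrier of 11.2 kcal/mol in free energy at 298 K, low modes treated after Grimme. A single starting conformer underlies the barrier. On the barrier in electronic energy the forecaster offered 15.0 kcal/mol, which is 3.9 kcal/mol too high. The potential was trained to match ωB97M-V/def2-TZVPD. You also get a return barrier of 9.2 kcal/mol in electronic energy.

Where does the path finish? Counted from the start, the final form is 1.9 kcal/mol higher in electronic energy. For end minus start in electronic energy the guess was 3.5 kcal/mol, 1.6 kcal/mol too high. In free energy at 298 K the end lies at 1.5 kcal/mol against the start.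

How does the motion run? C4 and H6 trade places: C4 is on the side of O3 in the starting form, H6 in the final form. The dihedral angle O3-C5-N6-H6 passes from about 160° in the starting form to 57° at the top of the barrier and to about 5° in the final form. At the top of the barrier the dihedral angle O3-C5-N6-C4 comes to -70°; it is about 5° in the starting form and about -160° in the final form. At the top of the barrier C4 and H6 straddle the carbonyl plane and lean toward O3.

What happens along the axis? C5-N6 is 1.38 Å in the starting form, 1.45 Å at the top of the barrier and 1.38 Å in the final form. The guess of 1.43 Å for the axis at the saddle point came out 0.02 Å too short. C5-O3 stands at 1.20 Å at the top of the barrier, against 1.21 Å in the starting form and 1.21 Å in the final form.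

Does anything else move? C4-N6 turns as well on the way. At the top of the barrier the twist about C4-N6 (zero when flat) comes to about 35°; it is about 60° in the starting form and about 55° in the final form. The group joined through C5-C1 turns as well.

What about N6 itself? In the starting form the sum of the three bond angles at N6 is 355°, at the top of the barrier about 340°, in the final form 358°. Just one of the two ways over the top was calculated.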